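Start from the drawn structures. In `[CH:1]#[N+:2][S-:3]`, C1 carries a hydrogen, N2 stands in the middle with a formal positive charge, and S3 ends the chain with a formal negative charge. The partner `C[C:8](C)=[CH:7]c1cccnc1` has its double bond between C7 and C8. C8 bears two methyl groups and no hydrogen, whereas C7 bears one hydrogen and a pyridyl ring. The two ends of one molecule can meet the two ends of the other in two ways.

In the methyl-bearing carbon at sulfur path, C1-C7 and S3-C8 form: `[CH:1]#[N+:2][S-:3].C[C:8](C)=[CH:7]c1cccnc1>>C[C:8]1(C)[S:3][N:2]=[CH:1][C@@H:7]1c1cccnc1`. In the methyl-bearing carbon at carbon path, C1-C8 and S3-C7 form: `[CH:1]#[N+:2][S-:3].C[C:8](C)=[CH:7]c1cccnc1>>C[C:8]1(C)[CH:1]=[N:2][S:3][C@@H:7]1c1cccnc1`. Each route ends in a five-membered ring of sulfur, nitrogen and three carbons, drawn as `C[C:8]1(C)[S:3][N:2]=[CH:1][C@@H:7]1c1cccnc1` and `C[C:8]1(C)[CH:1]=[N:2][S:3][C@@H:7]1c1cccnc1`. On both routes C7-C8 drops to a single bond and C1-N2 drops from a triple to a double bond.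

The forecaster reasoned that S3 would form a long bond and would tolerate substituents on its partner carbon. It reasoned that C1 would form a short bond and would stand directly against whatever sat on its alkene carbon. The forecaster judged that C8 would be the more heavily substituted end of the alkene. It argued that the two methyl groups should be placed best at the long sulfur contact. The forecaster thought that the methyl groups would push frontier density toward C7 and the pyridyl ring toward C8. It judged that the methyl effect would be the stronger of the two and would leave C7 the more nucleophilic carbon. The forecaster reasoned that this would suit a bond between C1 and C7. The forecaster expected that the methyl-bearing carbon at sulfur path would have the lower barrier, and it guessed a size for the gap as well.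

Unless something else is named, an energy here is an electronic energy at ωB97M-V/def2-TZVP on geometries from B3LYP-D3(BJ)/def2-SVP in the gas phase, and a barrier is counted from the separated molecules. On the two barriers, the blind forecast that the methyl-bearing carbon at sulfur path would have the lower barrier holds: the barrier in electronic energy above the separated molecules at ωB97M-V/def2-TZVP//B3LYP-D3(BJ)/def2-SVP in the gas phase on the methyl-bearing carbon at sulfur path, 10.0 kcal/mol, is lower than that on the methyl-bearing carbon at carbon path, 12.0 kcal/mol. The blind forecast of 2.5 kcal/mol for the gap by which the methyl-bearing carbon at sulfur path would lie below the other, both barriers taken in electronic energy above the separated molecules at ωB97M-V/def2-TZVP//B3LYP-D3(BJ)/def2-SVP in the gas phase, came out 0.5 kcal/mol too large, which counts as a hit.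

What do the two saddle points look like? Bond orders are Wiberg bond orders in the IAO basis and charges are IAO charges, at B3LYP-D3(BJ)/def2-SVP. The transition state is early in both paths. For C1-C7 and S3-C8, on average the two forming bonds stand at 27% of their change in bond order at the transition state of the methyl-bearing carbon at sulfur path. For C1-C8 and S3-C7, on average the two forming bonds stand at 26% of their change in bond order at the transition state of the methyl-bearing carbon at carbon path.

In the calculation, the barrier in electronic energy above the separated molecules at ωB97M-V/def2-TZVP//B3LYP-D3(BJ)/def2-SVP in the gas phase of the methyl-bearing carbon at carbon path lies 2.0 kcal/mol above that of the methyl-bearing carbon at sulfur path. The methyl-bearing carbon at sulfur path is favoured over the methyl-bearing carbon at carbon path, of the paths computed. On the product side, the reaction energy in electronic energy between the separate, relaxed molecules of the two sides at ωB97M-V/def2-TZVP//B3LYP-D3(BJ)/def2-SVP in the gas phase on the methyl-bearing carbon at sulfur path, -51.8 kcal/mol, and that on the methyl-bearing carbon at carbon path, -51.4 kcal/mol, are about the same.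

What differs between the two transition states? The balance of the two forming bonds is one feature: the synchronicity at the transition state of the methyl-bearing carbon at sulfur path, 0.88, is larger than that at the transition state of the methyl-bearing carbon at carbon path, 0.82. Charge is another. At sulfur, the charge on S3 at the transition state of the methyl-bearing carbon at sulfur path, -0.03 e, is more negative than that at the transition state of the methyl-bearing carbon at carbon path, 0.00 e. The alkene carbons show -0.18 e on C7 at the transition state of the methyl-bearing carbon at sulfur path and 0.07 e on C8. On the other path they show -0.14 e on C7 at the transition state of the methyl-bearing carbon at carbon path and 0.02 e on C8.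

A second pair of barriers can stand beside these. One path shows a 5.2 kcal/mol barrier in electronic energy above the separated molecules at B3LYP-D3(BJ)/def2-SVP in the gas phase on the methyl-bearing carbon at sulfur path. The other shows a 6.2 kcal/mol barrier in electronic energy above the separated molecules at B3LYP-D3(BJ)/def2-SVP in the gas phase on the methyl-bearing carbon at carbon path.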